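`C[C:6]1(C)[CH:4]=[CH:7][CH:1]=[C:8](c2cccc(C#N)c2)[S:2]1>>C[C:6](C)=[CH:4]/[CH:7]=[CH:1]\[C:8](c1cccc(C#N)c1)=[S:2]`

`CCO[C:8]1=[CH:1][CH:7]=[CH:4][C:6](C)(C)[S:2]1>>CCO[C:8](/[CH:1]=[CH:7]\[CH:4]=[C:6](C)C)=[S:2]`

Read from left to right, both reactions drawn here are of one class: each is a six-electron ring opening of a 2H-thiopyran, in which the bond from sulfur to the saturated ring carbon breaks, to an open-chain thiocarbonyl compound with a cis middle double bond.

The single change between the two structures is the group on C8: the 3-cyanophenyl member carries a 3-cyanophenyl ring there, joined through a ring carbon, and the ethoxy member carries an ethoxy group, joined through its oxygen. Each reactant is a six-membered ring of one sulfur atom and five carbon atoms, with two double bonds in the ring. Going round from sulfur, S2 is bonded to the saturated carbon C6, which bears two methyl groups; C6 is bonded to C4; C4 is double-bonded to C7; C7 is bonded to C1; C1 is double-bonded to C8; and C8 is bonded to S2. No bond forms in either reaction; the one that breaks is S2-C6. Along the opening chain, C6-C4 rises to a double bond, C4-C7 drops to a single bond, C7-C1 rises to a double bond, C1-C8 drops to a single bond, and S2-C8 rises to a double bond. C8 is no end of the breaking bond: it is the direct neighbour of S2, which is one end of that bond, and its own bonds to S2 and C1 change order. In the 3-cyanophenyl member, the cyano group stands meta to the ring carbon attached to C8. Each product is an open chain in which C8 bears the thiocarbonyl sulfur and the varied group, and C6, at the other end, bears the two methyl groups.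

The barriers are told in electronic energy, in the gas phase; which barrier is the lower is said only for gaps over 1.0 kcal/mol; each structure is the one optimised at B3LYP-D3(BJ)/def2-SVP, whatever the level of its energy; both members' barriers are counted from the reactant at its lowest located minimum.

At M06-2X/def2-TZVP, the 3-cyanophenyl member has a barrier of 31.4 kcal/mol and the ethoxy member one of 24.4 kcal/mol; between the two lies a gap of 7.0 kcal/mol, the ethoxy member being the lower.

The barriers at ωB97M-V/def2-TZVP are 32.7 kcal/mol for the 3-cyanophenyl member and 25.4 kcal/mol for the ethoxy member; between the two lies a gap of 7.3 kcal/mol, the ethoxy member being the lower.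

The barriers move by +1.3 kcal/mol for the 3-cyanophenyl member and by +1.0 kcal/mol for the ethoxy member between M06-2X/def2-TZVP and ωB97M-V/def2-TZVP; the gap between the two, counted as the ethoxy member's barrier less the 3-cyanophenyl member's, changes from -7.0 kcal/mol to -7.3 kcal/mol, by 0.3 kcal/mol.

For the 263 pairs counted in this class, which 242 reactions make up, the same change of level moves a barrier by 1.2 kcal/mol in the median and a pair's gap by 0.2 kcal/mol, sizes without sign; eight of ten gaps move by 0.4 kcal/mol or less; 154 of the pairs have a gap that is called at M06-2X/def2-TZVP: at ωB97M-V/def2-TZVP the order is kept in 148 of these, turned round in none and too close to call in 6; this pair is one of those counted.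

Where a further pair of the class comes in, the estimate of the gap at ωB97M-V/def2-TZVP is the gap at M06-2X/def2-TZVP, to within 0.4 kcal/mol in eight cases of ten; against a gap's 0.2 kcal/mol, a barrier's own median move is 1.2 kcal/mol: twice as much or more; these numbers leave aside how near either level comes to the truth.

Here the gap moves by 0.3 kcal/mol and so lies within the 0.4 kcal/mol that eight of ten keep; the ethoxy member has the lower barrier at M06-2X/def2-TZVP and at ωB97M-V/def2-TZVP alike: the order holds.

How often such an estimate holds was counted on some computed cases of the class; for further cases it may hold less often.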